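Bonds to make and break in `[BH3-:1][NH3+:7].C/[N:9]=[CH:4]/c1cccc(C#N)c1>>[BH2:1][NH2:7].C[NH:9][CH2:4]c1cccc(C#N)c1`: H7-N9 and H1-C4 form, H7-N7 and B1-H1 break. The step drawn here, read from left to right, is a transfer of two hydrogens from an amine borane to an imine.

Take the amine borane, `[BH3-:1][NH3+:7]`. A single bond joins boron B1 to nitrogen N7. B1 carries three hydrogens, H1 among them, and a formal negative charge. N7 carries three hydrogens, H7 among them, and a formal positive charge. Only H1 and H7 are transferred; the other two hydrogens on each atom stay where they are.

Now the imine, `C/[N:9]=[CH:4]/c1cccc(C#N)c1`. Its double bond runs between C4 and N9. N9 bears a methyl group and no hydrogen. C4 bears one hydrogen and a six-membered benzene ring. That ring has a cyano group meta to the point where C4 is attached. Neither the ring nor the cyano group holds a labelled atom, and the methyl group on N9 has no bond on the list of changes either.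

H1 ends up on carbon C4, and H7 ends up on the imine nitrogen N9. C4-N9 drops to a single bond. B1-N7 is drawn as a single bond on both sides of the arrow.

New in the amine product, `C[NH:9][CH2:4]c1cccc(C#N)c1`: N9 now bears the former H7 beside its methyl group and C4, and C4 now bears two hydrogens and the ring. The other product, `[BH2:1][NH2:7]`, has two hydrogens on B1, two on N7, and no formal charges.

Both barriers are electronic energies in the gas phase, counted from the separated molecules, on geometries from B3LYP-D3(BJ)/def2-SVP. The barrier of this step: 12.2 kcal/mol at M06-2X/def2-TZVP; 13.7 kcal/mol at ωB97M-V/def2-TZVP; the move, +1.5 kcal/mol. Its class, 52 steps computed alike, has a median of +1.5 kcal/mol for that change, with eight of ten from +0.8 kcal/mol to +2.1 kcal/mol: this step lies inside that span. In eight of ten or more of these steps the class's median, added to the barrier at M06-2X/def2-TZVP, gave the barrier at ωB97M-V/def2-TZVP to within 0.7 kcal/mol: on a next step of the class computed alike allow for that much. For this step the sum is 13.7 kcal/mol and the barrier at ωB97M-V/def2-TZVP 13.7 kcal/mol: 0.0 kcal/mol apart, within the allowance; without the median added the miss is 1.5 kcal/mol; this step is itself among the 52 steps counted.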